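Which groups sit on the reacting atoms? In `FC(F)(F)[C:2]#[N+:4][O-:7].c1coc([CH:5]=[O:3])n1>>FC(F)(F)[C:2]1=[N:4][O:7][C@@H:5](c2ncco2)[O:3]1` you find a trifluoromethyl group on C2, and on C5 a hydrogen and an oxazole ring, bonded through the ring carbon that lies between the ring oxygen and the ring nitrogen.

The step drawn here, read from left to right, is a 1,3-dipolar cycloaddition of a nitrile oxide to a carbonyl group.

What are the two molecules on the left? In `[O-:7][N+:4]#[C:2]C(F)(F)F`, the nitrile oxide, C2 is triple-bonded to N4, which carries a positive formal charge, and N4 is bonded to O7, which carries a negative one. In `[O:3]=[CH:5]c1ncco1`, an aldehyde, C5 is double-bonded to O3. And on the right? You see one molecule, `FC(F)(F)[C:2]1=[N:4][O:7][C@@H:5](c2ncco2)[O:3]1`, with no formal charges and a new ring of five atoms: C2, N4, O7, C5 and O3. Which bonds are new? C2-O3 forms, and O7-C5 forms. Which bonds are gone? O3-C5 drops to a single bond, and the carbonyl group is gone with it. C2-N4, triple on the left, stands double on the right. What do you now find at the two carbons? C2 bears the trifluoromethyl group and the ring oxygen O3. C5 bears O3, O7, the hydrogen and the oxazole ring, and it is drawn as a stereocentre.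

One set of geometries, optimised at B3LYP-D3(BJ)/def2-SVP, serves both levels; electronic energies in the gas phase are used throughout; by reaction energy is meant the difference between the separate, relaxed molecules of the two sides. This step's reaction energy is -30.9 kcal/mol at B3LYP-D3(BJ)/def2-SVP and -27.5 kcal/mol at B3LYP-D3(BJ)/def2-TZVP: the reaction energy shifts by +3.4 kcal/mol. Among the 73 steps counted for this class, shifts run from +2.8 kcal/mol to +4.9 kcal/mol in eight cases of ten, with a median of +3.9 kcal/mol; this step is among those counted and lies inside that span. Given a further step of the class, add 3.9 kcal/mol to its reaction energy at B3LYP-D3(BJ)/def2-SVP to estimate the one at B3LYP-D3(BJ)/def2-TZVP, with a margin of 1.1 kcal/mol (how far the span above reaches from its median); the margin tells how well the one level can stand in for the other in this class, not how accurate either is. Applied to this step, the rule turns -30.9 kcal/mol into -27.0 kcal/mol (plus 3.9 kcal/mol); at B3LYP-D3(BJ)/def2-TZVP the calculation gives -27.5 kcal/mol, 0.5 kcal/mol away, inside the margin. On the same geometries the more reliable ωB97M-V/def2-TZVP gives this step a reaction energy of -40.2 kcal/mol.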